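`C/[N+:9]([CH2-:4])=[CH:6]/C#N.C[CH:8]=[CH2:2]`

Start with the groups that sit on the reacting atoms. The ylide `C/[N+:9]([CH2-:4])=[CH:6]/C#N` is the same in all four members. Its nitrogen N9 carries a methyl group and stands between two carbons: C4, a plain methylene end, and C6, which carries one hydrogen and the cyano group. The other partner is a terminal alkene. Its carbon C2 is an unsubstituted methylene end, and C8 carries one hydrogen and the group that varies. In the methyl member the alkene is `C=CC`, and the whole reaction reads `C/[N+:9]([CH2-:4])=[CH:6]/C#N.C[CH:8]=[CH2:2]>>C[N:9]1[CH2:4][C@H:8](C)[CH2:2][C@@H:6]1C#N`.

The bond changes are shared by all members. C6-C2 forms and C4-C8 forms. The product is a saturated ring of five atoms, one of them nitrogen, here `C[C@@H:8]1[CH2:2][C@H:6](C#N)[N:9](C)[CH2:4]1`. In that ring the cyano group stands on the carbon next to nitrogen, and the varied group stands on C8, one atom away from nitrogen on the other side.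

What differs is only the group on C8. It is attached directly to one end of the forming bond C4-C8 and is one atom removed from C2. As drawn, the members fall into two pairs. The methyl member and the tert-butyl member, with the alkene `[CH2:2]=[CH:8]C(C)(C)C`, both put a saturated carbon bearing only hydrogens or methyl groups on C8. The trifluoromethyl member, `C=CC(F)(F)F`, puts a carbon with three fluorines there, and the nitro member, `C=C[N+](=O)[O-]`, attaches a nitrogen with a formal positive charge and two oxygens.

From the structures alone, the forecaster reasoned that the ylide acts as a nucleophile even with its cyano group, and that it should react most readily with an electron-poor double bond. The nitro group was expected to pull electrons hardest and to give the lowest barrier. The forecaster thought that the trifluoromethyl group would pull by induction only, and that this member would come next. The methyl group should give a little electron density to the alkene, which would raise the barrier above those two. The forecaster argued that the tert-butyl group donates as well and would also take up room near C4 and the methyl group on nitrogen. That member was expected to have the highest barrier.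

Before any energy, the convention: what follows is electronic energy at ωB97M-V/def2-TZVP on geometries from B3LYP-D3(BJ)/def2-SVP in the gas phase wherever nothing else is named, with each barrier counted from the separated molecules. The members are compared by their exo transition states, and the endo ones are left out. On the sequence of the four barriers, the blind forecast that the barriers would rise in the order the nitro member, the trifluoromethyl member, the methyl member and the tert-butyl member holds as far as the calculation tells them apart: in rising order of the barrier in electronic energy above the separated molecules at ωB97M-V/def2-TZVP//B3LYP-D3(BJ)/def2-SVP in the gas phase: the nitro member, -2.3 kcal/mol; the trifluoromethyl member, -0.4 kcal/mol; the methyl member, 3.5 kcal/mol, and the tert-butyl member, 4.4 kcal/mol, about the same. The spread comes out as a range of 6.7 kcal/mol between the lowest and the highest value of the barrier in electronic energy above the separated molecules at ωB97M-V/def2-TZVP//B3LYP-D3(BJ)/def2-SVP in the gas phase in the series.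

Now the reaction energies. For the two hydrocarbon groups the ring closure has a reaction energy for the methyl member of -63.2 kcal/mol in electronic energy between the separate, relaxed molecules of the two sides at ωB97M-V/def2-TZVP//B3LYP-D3(BJ)/def2-SVP in the gas phase. Beside it stands a reaction energy for the tert-butyl member of -64.5 kcal/mol in electronic energy between the separate, relaxed molecules of the two sides at ωB97M-V/def2-TZVP//B3LYP-D3(BJ)/def2-SVP in the gas phase. Turning to the nitro group, the computed value is a reaction energy for the nitro member of -65.1 kcal/mol in electronic energy between the separate, relaxed molecules of the two sides at ωB97M-V/def2-TZVP//B3LYP-D3(BJ)/def2-SVP in the gas phase. The fourth product comes with a reaction energy for the trifluoromethyl member of -66.0 kcal/mol in electronic energy between the separate, relaxed molecules of the two sides at ωB97M-V/def2-TZVP//B3LYP-D3(BJ)/def2-SVP in the gas phase. Does the reaction energy go along with the barrier here?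

Among the four members, in every pair that differs in both, the lower barrier in electronic energy above the separated molecules at ωB97M-V/def2-TZVP//B3LYP-D3(BJ)/def2-SVP in the gas phase goes with the lower reaction energy between the separate, relaxed molecules of the two sides; in two further pairs the barrier differs though the reaction energy does not.

Next, the saddle points themselves. How far apart are C6 and C2 there? The optimised structures put them, in rising order of the length of C6-C2 at the transition state: the nitro member, 2.39 Å; the trifluoromethyl member, 2.46 Å, and the methyl member, 2.48 Å, and the tert-butyl member, 2.48 Å, about the same.

For the state of the two new bonds a definition is needed: bond orders are Wiberg bond orders in the IAO basis, at B3LYP-D3(BJ)/def2-SVP. By that count the transition state is early in all four members. In the methyl member C6-C2 has made 25% of its change in bond order at the transition state of the methyl member, and C4-C8 has made 31% of its change in bond order. The tert-butyl member looks like this: C6-C2 has made 26% of its change in bond order at the transition state of the tert-butyl member, and C4-C8 has made 31% of its change in bond order. With three fluorines next to C8, at the transition state of the trifluoromethyl member, C4-C8 and C6-C2 are about equally far along. For the nitro member C6-C2 has made 25% of its change in bond order at the transition state of the nitro member, while C4-C8 has made 18% of its change in bond order. How evenly the two bonds change can be put into a single figure for each member, and the calculation places them in rising order of the synchronicity at the transition state: the nitro member, 0.83; the methyl member, 0.90, and the tert-butyl member, 0.91, about the same; the trifluoromethyl member, 1.00.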